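`CNC(=O)[C@@H]1C[C@@H:8]2[CH:9]=[N:2][C@H:5]1[N:7]=[N:6]2`

A: Two bonds have to break, C8-N6 and N7-C5, in the reaction as drawn: `CNC(=O)[C@@H]1C[C@@H:8]2[CH:9]=[N:2][C@H:5]1[N:7]=[N:6]2>>CNC(=O)[C@@H]1C[CH:8]=[CH:9][N:2]=[CH:5]1.[N:6]#[N:7]`.

B: What is that step, and what becomes of the atoms those bonds held?

A: As drawn, from left to right, this step is a retro-Diels-Alder loss of dinitrogen from the bicyclic adduct of an azine and an alkene.

A: In the reactant, N6 and N7 form a double-bonded bridge between C8 and C5, and C9 and N2 form the other bridge between the same two carbons. On the product side, C8-C9 rises to a double bond, C5-N2 rises to a double bond and N2-C9 drops to a single bond. N6-N7 ends up as the triple bond of the departing dinitrogen. The ring left behind has six atoms and carries the methylamide group.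

B: How high is the saddle point of that step? Does the number stay the same from one kind of energy to the next, and from one level to the next? And where does the step end?

A: Start with the convention: the level here is ωB97M-V/def2-TZVP//B3LYP-D3(BJ)/def2-SVP in the gas phase and the kind of energy electronic energy, save where another is named; a barrier is measured from the reactant at its lowest located minimum. The bare electronic surface gives the step a barrier of 11.7 kcal/mol above the reactant at its lowest located minimum, in electronic energy at ωB97M-V/def2-TZVP//B3LYP-D3(BJ)/def2-SVP in the gas phase.

B: What happens once the zero-point vibrations go in?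

A: The step then has a barrier of 9.5 kcal/mol above the reactant at its lowest located minimum, in electronic energy with zero-point energy at ωB97M-V/def2-TZVP//B3LYP-D3(BJ)/def2-SVP in the gas phase.

B: And the enthalpy?

A: The enthalpy of activation is the enthalpy of the saddle point minus that of the reactant, the heat taken up on reaching the saddle point at constant pressure. The calculation assigns a barrier of 9.9 kcal/mol above the reactant at its lowest located minimum, in enthalpy at ωB97M-V/def2-TZVP//B3LYP-D3(BJ)/def2-SVP in the gas phase.

B: Free energy next?

A: With harmonic vibrations, the step has a barrier of 9.0 kcal/mol above the reactant at its lowest located minimum, in free energy (harmonic, 1 atm) at ωB97M-V/def2-TZVP//B3LYP-D3(BJ)/def2-SVP in the gas phase.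

B: What number comes with the other treatment of the low modes?

A: That treatment gives a barrier of 9.2 kcal/mol above the reactant at its lowest located minimum, in free energy (low modes after Grimme, 1 atm) at ωB97M-V/def2-TZVP//B3LYP-D3(BJ)/def2-SVP in the gas phase.

B: And with the other standard state?

A: The harmonic treatment gives a barrier of 9.0 kcal/mol above the reactant at its lowest located minimum, in free energy (harmonic, 1 M) at ωB97M-V/def2-TZVP//B3LYP-D3(BJ)/def2-SVP in the gas phase. The treatment of the low modes gives a barrier of 9.2 kcal/mol above the reactant at its lowest located minimum, in free energy (low modes after Grimme, 1 M) at ωB97M-V/def2-TZVP//B3LYP-D3(BJ)/def2-SVP in the gas phase.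

B: How do these kinds of energy compare at the level of the geometry itself?

A: At B3LYP-D3(BJ)/def2-SVP in the gas phase, enthalpy in place of electronic energy lowers the barrier, counted from the reactant at its lowest located minimum, by 1.8 kcal/mol. For the last kind on our way, at B3LYP-D3(BJ)/def2-SVP in the gas phase, free energy (low modes after Grimme, 1 M) in place of electronic energy lowers the barrier, counted from the reactant at its lowest located minimum, by 2.5 kcal/mol.

B: Now keep the geometries and change the level. What comes out?

A: On the geometries optimised at B3LYP-D3(BJ)/def2-SVP, the saddle point's and those of the minima on both sides, the barrier in electronic energy above the reactant at its lowest located minimum in the gas phase comes to 8.4 kcal/mol at B3LYP-D3(BJ)/def2-SVP, 8.5 kcal/mol at B3LYP-D3(BJ)/6-31G(d), 10.4 kcal/mol at M06-2X/def2-TZVP, 13.2 kcal/mol at ωB97X-D/def2-SVP and 11.7 kcal/mol at ωB97M-V/def2-TZVP.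

B: How does each one stand against the level of the geometry?

A: Take them in turn. From B3LYP-D3(BJ)/def2-SVP to B3LYP-D3(BJ)/6-31G(d)//B3LYP-D3(BJ)/def2-SVP the barrier, counted from the reactant at its lowest located minimum, moves by 0.1 kcal/mol, which counts as about the same; both barriers are in electronic energy in the gas phase. Next, from B3LYP-D3(BJ)/def2-SVP to M06-2X/def2-TZVP//B3LYP-D3(BJ)/def2-SVP the barrier, counted from the reactant at its lowest located minimum, rises by 2.0 kcal/mol; both barriers are in electronic energy in the gas phase. Then, from B3LYP-D3(BJ)/def2-SVP to ωB97X-D/def2-SVP//B3LYP-D3(BJ)/def2-SVP the barrier, counted from the reactant at its lowest located minimum, rises by 4.8 kcal/mol; both barriers are in electronic energy in the gas phase.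

B: And where does the step lead?

A: The step has a reaction energy of -32.8 kcal/mol between the minima at the two ends of the path, in electronic energy at B3LYP-D3(BJ)/def2-SVP in the gas phase. The same step shows a reaction energy of -35.1 kcal/mol between the minima at the two ends of the path, in electronic energy at ωB97M-V/def2-TZVP//B3LYP-D3(BJ)/def2-SVP in the gas phase.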